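`C[CH2:1]O[CH:7]=[O:8].C[C:5]#[N:9]`

C7-C1, N9-H1 and C5-O8 have to form, and C1-H1 has to break. C1 is the methylene carbon of the ethyl group in `C[CH2:1]O[CH:7]=[O:8]`, C7 is the formyl carbon and O8 is its carbonyl oxygen. C5 and N9 are the carbon and the nitrogen of the cyano group in `C[C:5]#[N:9]`. C5-N9 drops to a double bond, and C7-O8 drops to a single bond. The oxygen that links C1 and C7 in the ester stays bonded to both, so the new C7-C1 bond closes a three-membered ring. The product `[H]/[N:9]=[C:5](/C)[O:8][CH:7]1O[CH:1]1C` carries the former H1 on N9 and links C5 through O8 to C7. At the saddle point the reacting atoms form a ring of six atoms: C1, H1, N9, C5, O8 and C7.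

The saddle point and the minima on both sides were optimised at B3LYP-D3(BJ)/def2-SVP in the gas phase. Single points at B3LYP/def2-SVP and ωB97M-V/def2-TZVP use those geometries. How high does the saddle point lie, and by how much does that number differ from level to level?

Unless something else is named, an energy here is an electronic energy at B3LYP-D3(BJ)/def2-SVP in the gas phase, and a barrier is counted from the separated molecules. The calculation gives a barrier in electronic energy above the separated molecules at B3LYP-D3(BJ)/def2-SVP in the gas phase that comes to 65.6 kcal/mol. The single point on the same basis set yields a barrier in electronic energy above the separated molecules at B3LYP/def2-SVP//B3LYP-D3(BJ)/def2-SVP in the gas phase that comes to 70.2 kcal/mol. The second single point yields a barrier in electronic energy above the separated molecules at ωB97M-V/def2-TZVP//B3LYP-D3(BJ)/def2-SVP in the gas phase that comes to 70.2 kcal/mol.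

Now the shifts against the level of the geometries. At B3LYP-D3(BJ)/def2-SVP, in electronic energy, the D3(BJ) dispersion term lowers the barrier, counted from the separated molecules, by 4.6 kcal/mol. For the second single point, in electronic energy in the gas phase, the change from B3LYP-D3(BJ)/def2-SVP to ωB97M-V/def2-TZVP//B3LYP-D3(BJ)/def2-SVP raises the barrier, counted from the separated molecules, by 4.6 kcal/mol.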